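`FC(F)(F)/[C:4](=[CH:2]\CCCC[CH:5]=[CH2:1])[CH:6]=[CH2:9]`

Two bonds have to be made: C2-C5 and C9-C1. Here is the step as drawn: `FC(F)(F)/[C:4](=[CH:2]\CCCC[CH:5]=[CH2:1])[CH:6]=[CH2:9]>>FC(F)(F)[C:4]1=[CH:6][CH2:9][CH2:1][C@H:5]2CCCC[C@H:2]21`.

The step drawn here, read from left to right, is an intramolecular Diels-Alder reaction.

Now I go through the atoms. C2-C4 is one double bond, C6-C9 is the other, and C4-C6 is the single bond between them. Those four carbons are the diene. The trifluoromethyl group stands on C4. C5-C1 is the third double bond, with C1 as its methylene end. Four methylene groups link C2 to C5.

Now the bookkeeping. C2-C4 drops to a single bond. C6-C9 drops to a single bond. C5-C1 drops to a single bond. C4-C6 rises to a double bond. Every atom stays in the molecule. I trace the new ring from C2 through C4, C6, C9 and C1 to C5 and back to C2. The chain of methylene groups closes the other ring through C2-C5. The product as drawn holds two six-membered rings that share one bond. The trifluoromethyl group stays on C4, and in that product C4-C6 is the one double bond. At the transition state the ring fusion is cis.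

That is all the drawing gives me. What stays open is the path itself.

The level is B3LYP-D3(BJ)/def2-SVP in the gas phase and the energies are given in electronic energy, unless something else is named; a barrier is counted from the minimum at the reactant end of the path. Bond orders are Wiberg bond orders in the IAO basis.

I take a point on the way up and look at C2-C5 and C9-C1. 25% into the stretch of the path in which the bonds change, the electronic energy at B3LYP-D3(BJ)/def2-SVP in the gas phase stands at 9.6 kcal/mol above the minimum at the reactant end of the path; C2-C5 is 2.51 Å long (bond order 0.13), C9-C1 is 2.47 Å long (0.15).

Where does the transition state lie? The transition state comes at 44% of the stretch of the path in which the bonds change. Judged by how far the bond changes have come, the transition state is early.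

How high is the barrier? The calculation gives a barrier of 12.8 kcal/mol in electronic energy above the minimum at the reactant end of the path at B3LYP-D3(BJ)/def2-SVP in the gas phase. I set beside it a barrier of 18.8 kcal/mol in electronic energy above the minimum at the reactant end of the path at ωB97M-V/def2-TZVP//B3LYP-D3(BJ)/def2-SVP in the gas phase. The path has a single stage. I take that as settled and go on.

Next on the path I look at the same two pairs, C2 with C5 and C9 with C1. 73% into the stretch of the path in which the bonds change, the electronic energy at B3LYP-D3(BJ)/def2-SVP in the gas phase stands at 2.8 kcal/mol below the minimum at the reactant end of the path; C2-C5 is 2.03 Å long (bond order 0.72), C9-C1 is 1.92 Å long (0.80). At 73% of that stretch the path is not yet at its end: the energy there lies 41.6 kcal/mol above the minimum at the product end of the path. The step comes out with a -44.4 kcal/mol reaction energy in electronic energy between the minima at the two ends of the path at B3LYP-D3(BJ)/def2-SVP in the gas phase.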